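Question: `F[C:3](=[CH2:7])[CH:6]=[O:2].C1C[CH:9]=[CH:4]1>>F[C:3]1=[CH:6][O:2][C@@H:9]2CC[C@@H:4]2[CH2:7]1` On the way to the transition state, is it the carbon of the aldehyde group whose charge changes most toward negative?

Answer. As drawn, an aldehyde whose neighbouring carbon bears fluorine and a terminal methylene group meets the double bond of a four-membered carbon ring. C7-C4 forms and O2-C9 forms, and a six-membered ring containing oxygen closes onto the four-membered ring. For the names of the two molecules, partner A is `[CH2:7]=[C:3](F)[CH:6]=[O:2]`, which bears O2, C3, C6 and C7, and partner B is `[CH:9]1=[CH:4]CC1`, which bears C4 and C9. In the calculation, where the path begins, the two partners lie side by side in one complex.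

Reactant end of the path, transition state, product end: in that order, the labelled atoms' IAO charges, at B3LYP-D3(BJ)/def2-SVP, in e: C7 -0.28, -0.25, -0.26; C3 0.24, 0.21, 0.21; C6 0.23, 0.13, -0.01; O2 -0.37, -0.43, -0.34; C4 -0.14, -0.13, -0.12; C9 -0.14, -0.04, 0.09.

C6 is the aldehyde carbon, bonded to O2 on one side and to the fluorine-bearing C3 on the other; the largest shift toward negative charge among the labelled atoms on the way to the transition state is C6's: 0.10 e. Of the whole shift in charge on the labelled atoms about half lies before the transition state.

Once more in the order reactant end of the path, transition state, product end, the bonds that change have these Wiberg orders (IAO basis, at B3LYP-D3(BJ)/def2-SVP): C7-C4 0.01, 0.47, 0.99; O2-C9 0.00, 0.26, 0.95; C3-C6 1.02, 1.29, 1.76; C7-C3 1.82, 1.39, 1.02; C6-O2 1.88, 1.55, 1.04; C4-C9 1.90, 1.43, 0.97.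

C7 is the methylene end of partner A and C4 a ring carbon of the double bond in partner B, while O2 is the aldehyde oxygen and C9 the other carbon of that double bond; among the bonds that form or break the one furthest along at the transition state is C7-C4, which forms, at 47% of its change in bond order; the one least far along is O2-C9, which forms, at 27%. The reacting atoms form an endo ring of six atoms at the transition state, and to reach its shape at the transition state partner A needs 16.3 kcal/mol of electronic energy and partner B 10.3 kcal/mol at B3LYP-D3(BJ)/def2-SVP in the gas phase: the larger part of the distortion is partner A's. For partner A with its aldehyde group and partner B with its ring double bond the computed structure has an electronic interaction energy of -12.1 kcal/mol between the two distorted partners at the transition state at B3LYP-D3(BJ)/def2-SVP in the gas phase. Added up over the changing bonds that end at one atom, the Wiberg orders at the reactant end of the path, at the transition state and at the product end come to: C6 (C3-C6 and C6-O2): 2.90, 2.84, 2.80, at the transition state neither lowest nor highest by as much as 0.10. For the addition of the aldehyde to the ring double bond the calculation finds a barrier in electronic energy above the separated molecules at ωB97M-V/def2-TZVP//B3LYP-D3(BJ)/def2-SVP in the gas phase that comes to 21.6 kcal/mol.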